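`C=CC[N+:2](=[CH2:6])[O-:8].CO[C:5]#[CH:7]`

In each of the five nitrones the varied group sits directly on N2, the atom that links the two reacting ends: C6, a methylene end, and O8, which carries the formal negative charge. N2 itself carries the formal positive charge. The partner is the same throughout, `[CH:7]#[C:5]OC`, with its methoxy group on C5 and a hydrogen on C7. The allyl member stands for all five: `C=CC[N+:2](=[CH2:6])[O-:8].CO[C:5]#[CH:7]>>C=CC[N:2]1[CH2:6][CH:7]=[C:5](OC)[O:8]1`. Two bonds form, C6-C7 and O8-C5, while C6-N2 drops to a single bond and C5-C7 drops from a triple to a double bond. N2, C6, C7, C5 and O8 make up a ring of five atoms at the transition state in every member.

Three members reach N2 through a methylene carbon: the allyl member `C=CC[N+:2](=[CH2:6])[O-:8]`, the ethyl member `[CH2:6]=[N+:2]([O-:8])CC` and the (methoxycarbonyl)methyl member `[CH2:6]=[N+:2]([O-:8])CC(=O)OC`. Beyond that methylene they bear, in turn, a carbon-carbon double bond, a methyl group and an ester group. The other two reach N2 through a ring carbon: the cyclopropyl member `C=[N+]([O-])C1CC1` through a three-membered ring, the phenyl member `C=[N+]([O-])c1ccccc1` through a six-membered one.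

From these structures the forecaster reasoned that the nitrone would act as the electrophile toward the alkyne. It reasoned that the occupied orbital of the alkyne would meet the empty orbital of the nitrone at C7 and C6. A group on N2 should lower the barrier if it withdraws electron density, and should raise it if it donates. The forecaster expected that phenyl would conjugate with the carbon-nitrogen double bond and would give the lowest barrier. The forecaster expected that (methoxycarbonyl)methyl would withdraw through its one methylene and would come next. Allyl should come third as a weak donor, and ethyl should sit fourth as a simple donor. The forecaster judged that cyclopropyl would donate more strongly than ethyl and would give the highest barrier.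

What follows is electronic energy at ωB97M-V/def2-TZVP on geometries from B3LYP-D3(BJ)/def2-SVP in the gas phase wherever nothing else is named, with each barrier counted from the separated molecules. On the barriers themselves, the blind forecast that the barriers would rise in the order the phenyl member, the (methoxycarbonyl)methyl member, the allyl member, the ethyl member and the cyclopropyl member holds as far as the calculation tells them apart: in rising order of the barrier in electronic energy above the separated molecules at ωB97M-V/def2-TZVP//B3LYP-D3(BJ)/def2-SVP in the gas phase: the phenyl member, 8.0 kcal/mol, and the (methoxycarbonyl)methyl member, 8.7 kcal/mol, about the same; the allyl member, 10.1 kcal/mol; the ethyl member, 11.4 kcal/mol, and the cyclopropyl member, 11.6 kcal/mol, about the same. The calculation also has a range of 3.6 kcal/mol between the lowest and the highest value of the barrier in electronic energy above the separated molecules at ωB97M-V/def2-TZVP//B3LYP-D3(BJ)/def2-SVP in the gas phase in the series. Beside it stands a range of 3.9 kcal/mol between the lowest and the highest value of the barrier in electronic energy above the separated molecules at B3LYP-D3(BJ)/def2-SVP in the gas phase in the series.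

Now the reaction energies. In rising order of the reaction energy in electronic energy between the separate, relaxed molecules of the two sides at ωB97M-V/def2-TZVP//B3LYP-D3(BJ)/def2-SVP in the gas phase: the phenyl member, -64.5 kcal/mol, and the (methoxycarbonyl)methyl member, -64.0 kcal/mol, about the same; the allyl member, -61.5 kcal/mol, and the ethyl member, -61.3 kcal/mol, and the cyclopropyl member, -61.1 kcal/mol, about the same. Does the reaction energy go along with the barrier here? Among the five members, in every pair that differs in both, the lower barrier in electronic energy above the separated molecules at ωB97M-V/def2-TZVP//B3LYP-D3(BJ)/def2-SVP in the gas phase goes with the lower reaction energy between the separate, relaxed molecules of the two sides; in two further pairs the barrier differs though the reaction energy does not.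

The geometry of the saddle point comes next. The bond orders are of Wiberg's kind, in the IAO basis and the charges are IAO charges, at B3LYP-D3(BJ)/def2-SVP. For the whole group, the transition state is early in all five members. Member by member, the two forming bonds have made 25% of their change in bond order on average at the transition state of the phenyl member, and the two forming bonds have made 26% of their change in bond order on average at the transition state of the (methoxycarbonyl)methyl member. Among the others, the two forming bonds have made 27% of their change in bond order on average at the transition state of the allyl member. Then the two forming bonds have made 29% of their change in bond order on average at the transition state of the ethyl member, and the two forming bonds have made 29% of their change in bond order on average at the transition state of the cyclopropyl member. The optimised structures have C6-C7 measuring 2.20 Å at the transition state of the allyl member, C6-C7 measuring 2.17 Å at the transition state of the ethyl member and C6-C7 measuring 2.16 Å at the transition state of the cyclopropyl member. Beside these stand C6-C7 measuring 2.21 Å at the transition state of the (methoxycarbonyl)methyl member and C6-C7 measuring 2.21 Å at the transition state of the phenyl member. Does the C6-C7 distance go along with the barrier here? Among the five members, in every pair that differs in both, the lower barrier in electronic energy above the separated molecules at ωB97M-V/def2-TZVP//B3LYP-D3(BJ)/def2-SVP in the gas phase goes with the longer C6-C7 distance at the transition state; in three further pairs the barrier differs though that distance does not.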